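I am looking at `COC(=O)[C:1]#[N+:3][S-:8].c1coc([C:5]2=[CH:9]CCC2)c1>>COC(=O)[C:1]1=[N:3][S:8][C@:5]2(c3ccco3)CCC[C@H:9]12`: which bonds change, what does the transition state look like, and how high is the barrier?

The forecaster thought that the ester group on C1 would make the carbon end of the linear unit poor in electrons. Before we follow that thought, let us read the drawing slowly, because all of this is available with no calculation at all. The step drawn here, read from left to right, is a 1,3-dipolar cycloaddition of a nitrile sulfide to an alkene. Partner A is `COC(=O)[C:1]#[N+:3][S-:8]`, which bears C1, N3 and S8, and partner B is `[CH:9]1=[C:5](c2ccco2)CCC1`, which bears C5 and C9. Partner A carries a chain of carbon, nitrogen and sulfur, with the ester group on C1, a formal positive charge on N3 and a formal negative charge on S8. Partner B is a five-membered carbon ring with a double bond between C5 and C9. C5 also bears the furyl group, while C9 bears one hydrogen. The product holds a new five-membered ring fused to the old one. C1-C9 and S8-C5 are the two bonds that form. C9-C5 drops to a single bond, and C1-N3 is drawn as a double bond in the product.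

Now back to the forecaster, who had these structures and no numbers. The forecaster reasoned that the furyl group and the alkyl substitution would make partner B rich in electrons. It expected that match to pull C1 toward C9 early and strongly, because C9 should be the more nucleophilic end. The forecaster judged that S8 would approach C5 more loosely, since partial positive character on C5 should be easy to bear. It expected the larger radius of sulfur to stretch that contact further. It concluded that C1-C9 should sit near the usual distance for a forming carbon-carbon bond. The forecaster expected S8-C5 to be much longer than that. It reasoned that the new ring would be strongly bonded compared with the weak sulfur-nitrogen pi system given up. It concluded that the transition state should lie early, with most bond formation still to come. The forecaster thought that attack at a carbon bearing an aryl ring would push the barrier up somewhat. It argued that the electronic match should hold the barrier down against that push.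

Now we leave the forecaster and open the calculation, one item at a time. The search ends at a saddle point with a single imaginary frequency of 302i cm-1. Take the carbon-carbon contact there: the optimised structure has C1-C9 measuring 2.19 Å at the transition state. The forecast of 2.20 Å for C1-C9 came out 0.01 Å too long, which counts as a hit. Turning to the sulfur end, the same structure has S8-C5 measuring 3.14 Å. The forecast of 2.60 Å for S8-C5 came out 0.54 Å too short. For scale, the finished ring has C1-C9 measuring 1.52 Å at the product end of the path and S8-C5 measuring 1.90 Å.

Distances are one yardstick, and we need a second one for the electrons. Here by bond order is meant the Wiberg bond order in the IAO basis, by charge the IAO charge, at B3LYP-D3(BJ)/def2-SVP. The optimised structure presents C1-C9 with a bond order of 0.29 at the transition state and S8-C5 with a bond order of 0.13. The multiple bonds of the drawing appear as C1-N3 with a bond order of 2.11 and C9-C5 with a bond order of 1.52. Next, C1-C9 has covered 29% of the way to its product bond order, and S8-C5 has covered 15% of the way to its product bond order. The two forming bonds have made 22% of their change in bond order on average. The blind forecast that the transition state would be early holds: the transition state is early. Along the path S8-C5 lags behind C1-C9, and along the path the bonds change in one stage. The calculation assigns the step a synchronicity of 0.66 at the transition state. The motion across the saddle point can be split as well: of the stretching of the two forming bonds in the imaginary mode, C1-C9 makes up 85%.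

Charge is worth a patient look too. Between the two molecules, partner A has taken up 0.09 e of charge at the transition state, and partner B has given up 0.09 e of charge at the transition state. Atom by atom, the carbon end of the chain has 0.07 e on C1 at the reactant end of the path and 0.04 e on C1 at the transition state. The sulfur end shows -0.04 e on S8 at the reactant end of the path and 0.02 e on S8 at the transition state. On the ring, the calculation has -0.02 e on C5 at the reactant end of the path and 0.01 e on C5 at the transition state. The remaining reacting atom shows -0.14 e on C9 at the reactant end of the path and -0.16 e on C9 at the transition state.

That leaves your question about the energy. The level is PBE0-D3(BJ)/def2-TZVP//B3LYP-D3(BJ)/def2-SVP in the gas phase and the energies are given in electronic energy, unless something else is named; a barrier is counted from the separated molecules. For the whole step the calculation arrives at a reaction energy in electronic energy between the separate, relaxed molecules of the two sides at PBE0-D3(BJ)/def2-TZVP//B3LYP-D3(BJ)/def2-SVP in the gas phase that comes to -52.6 kcal/mol. Over the path to the saddle point it places a barrier of 2.8 kcal/mol in electronic energy above the separated molecules at PBE0-D3(BJ)/def2-TZVP//B3LYP-D3(BJ)/def2-SVP in the gas phase. The blind forecast of 13.0 kcal/mol for the barrier in electronic energy above the separated molecules at PBE0-D3(BJ)/def2-TZVP//B3LYP-D3(BJ)/def2-SVP in the gas phase came out 10.2 kcal/mol too high.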